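Let us begin with what the forecaster could see, and what not. It had the two reactants, `C=[CH2:8]` and `[H]/N=C(/N)[N:2]=[C:9]=O`, and the product `[H]/N=C(/N)[NH:2][C:9](=O)[CH:8]=C`. It was told which bonds change, and it knew the level and the medium. It saw no number of the calculation.

Read the structures with me. C8 is one carbon of ethene and carries H8. N2 and C9 are joined by a double bond in the isocyanate group, and N2 also carries the amidine carbon. In the product C8 is bonded to C9, and the former H8 sits on N2. So C9-C8 forms, N2-H8 forms, and C8-H8 breaks. N2-C9 drops to a single bond. How many reacting atoms make up the ring at the saddle point? Four: C8, H8, N2 and C9.

What did the forecaster make of this? The forecaster reasoned that a ring of this size should be costly to build. It thought that the vinylic bond to H8 would be strong and hard to give up. It reasoned that ethene, having no helping groups, should be a weak nucleophile. The forecaster argued that the isocyanate would have to bend at C9 and give up its cumulated pi bonding. The forecaster mistook the amidine group for a donor, though an amidine bound through its carbon withdraws electrons; on that mistaken premise it thought that donation would make N2 a better acceptor for H8, and it thought that the same donation would make C9 a poorer electrophile. It expected these two effects to cancel roughly, so the barrier should stay where it would place other four-centre additions of this kind.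

And the geometry? The forecaster reasoned that carbon-carbon bonding would be needed to loosen H8, so C9-C8 should be well advanced. It pictured H8 sitting between C8 and N2, with N2-H8 expected to be longer than a finished bond. The forecaster judged that a heavy-atom bond largely made and a hydrogen in between should give a central transition state.

The RGD1 data set reports no path followed from this saddle point at a DFT level; it assigned the saddle point to this reaction with a trained classifier. The saddle point and the energies are the set's: electronic energies at B3LYP-D3/TZVP in the gas phase, each side as the set optimised it, each molecule on its own. Ours, at B3LYP-D3(BJ)/def2-SVP on the set's geometries, are the bond orders (Wiberg, IAO basis) and the IAO charges.

Take the heavy-atom bond to begin with. The optimised saddle point has a C9-C8 distance of 1.68 Å at the transition state, and the forecast of 1.85 Å for C9-C8 was 0.17 Å too long. Where is the hydrogen? You find a C8-H8 distance of 1.24 Å on the carbon side and an N2-H8 distance of 1.55 Å on the nitrogen side. For that nitrogen contact, the forecast of 1.40 Å for N2-H8 was 0.15 Å too short, which counts as a hit.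

Lengths are one view of the saddle point, and bond orders are another. The analysis assigns a bond order of 0.68 for C9-C8 and a bond order of 0.51 for C8-H8. Setting the two new bonds side by side, the bond order of N2-H8 at the transition state, 0.26, is smaller than that of C9-C8, 0.68. The bond inside the isocyanate group shows a bond order of 1.41 for N2-C9 at the transition state.

How far has each bond come, as a share of its own change? C9-C8 has made 68% of its change in bond order, C8-H8 has made 47% of its change in bond order, and N2-H8 has made 29% of its change in bond order. At the transition state, C9-C8 is further along than N2-H8, and C9-C8 is further along than C8-H8 at the transition state. As a measure of how evenly the bonds change, you get a synchronicity of 0.79 at the transition state. Averaging the shares, the three forming and breaking bonds have made 48% of their change in bond order on average at the transition state. On the look of the saddle point as a whole, the blind forecast that the transition state would be central holds: this is a central transition state.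

Now the energies. Between reactants and product the data set has a -14.6 kcal/mol reaction energy. The way back faces a reverse barrier of 72.0 kcal/mol above the product. How high is the climb in the forward direction? It comes out as a 57.4 kcal/mol barrier above the separate reactants, and the blind forecast of 55.0 kcal/mol for the barrier was 2.4 kcal/mol too low.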